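`COC(=O)[C:4]1=[C:5](c2ccccc2F)[N:6](C)[C:9](=[O:7])[C:2]1=[O:8]`

What happens to the barrier for losing carbon monoxide from this ring if the 2-fluorophenyl group on C5 is replaced by a chlorine?

Begin with the drawings. The 2-fluorophenyl member is `COC(=O)[C:4]1=[C:5](c2ccccc2F)[N:6](C)[C:9](=[O:7])[C:2]1=[O:8]` and the chloro member is `COC(=O)[C:4]1=[C:5](Cl)[N:6](C)[C:9](=[O:7])[C:2]1=[O:8]`. Each is a ring of five atoms. C4 bears the methyl ester, C5 bears the group you are asking about, N6 bears a methyl group, and C9 and C2 are the two neighbouring carbonyl carbons. For the 2-fluorophenyl member the whole step is `COC(=O)[C:4]1=[C:5](c2ccccc2F)[N:6](C)[C:9](=[O:7])[C:2]1=[O:8]>>COC(=O)[C:4](/[C:5](c1ccccc1F)=[N:6]/C)=[C:2]=[O:8].[C-:9]#[O+:7]`. Two bonds break, N6-C9 and C9-C2, and C9 leaves with O7 as carbon monoxide. C2-C4 rises to a double bond, C4-C5 drops to a single bond, N6-C5 rises to a double bond, and C9-O7 rises to a triple bond. The varied group therefore stands on a carbon that keeps all its partners, right next to N6, which loses C9.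

The forecaster pictured C5 becoming electron-poor as the new double bond to N6 developed. An aryl ring on C5 should spread that deficit by conjugation into the new double bond, even with its ortho fluorine. A chlorine should pull density away from that same carbon and should leave a less stabilised fragment behind. The forecaster concluded that the 2-fluorophenyl member would have the lower barrier and guessed a gap between the two.

What follows is electronic energy at ωB97M-V/def2-TZVP on geometries from B3LYP-D3(BJ)/def2-SVP in the gas phase wherever nothing else is named, with each barrier counted from the reactant at its lowest located minimum. The blind forecast that the 2-fluorophenyl member would have the lower barrier does not hold: the barrier in electronic energy above the reactant at its lowest located minimum at ωB97M-V/def2-TZVP//B3LYP-D3(BJ)/def2-SVP in the gas phase for the chloro member, 39.8 kcal/mol, is lower than that for the 2-fluorophenyl member, 42.7 kcal/mol. On the size of the gap, the blind forecast of 2.0 kcal/mol for the gap by which the 2-fluorophenyl member would lie below the other, both barriers taken in electronic energy above the reactant at its lowest located minimum at ωB97M-V/def2-TZVP//B3LYP-D3(BJ)/def2-SVP in the gas phase, came out 4.9 kcal/mol too large. Side by side, the barrier in electronic energy above the reactant at its lowest located minimum at ωB97M-V/def2-TZVP//B3LYP-D3(BJ)/def2-SVP in the gas phase of the chloro member lies 2.9 kcal/mol below that of the 2-fluorophenyl member.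

Now look at each member's transition state. Start from where the change was made. C5 is bonded to N6. The next bond to ask about is N6-C9, the one that opens the ring at nitrogen. The bond orders are of Wiberg's kind, in the IAO basis, at B3LYP-D3(BJ)/def2-SVP. Here the two members are about the same in the N6-C9 distance and the mean share of their change in bond order that the two breaking bonds have made, all at the transition state.

Then comes C9-C2, the bond between the two carbonyl carbons of the drawn ring. In the optimised structures, C9-C2 at the transition state of the 2-fluorophenyl member, 2.27 Å, is longer than that bond at the transition state of the chloro member, 2.18 Å. How evenly do N6-C9 and C9-C2 change? The synchronicity at the transition state of the 2-fluorophenyl member, 1.00, is larger than that at the transition state of the chloro member, 0.94. Where do the two saddle points stand on the path? The transition state is late in both members.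

The step ends at the open chains `C/N=C(/C(=C=O)C(=O)OC)c1ccccc1F` and `C/N=C(\Cl)C(=C=O)C(=O)OC`, each with a ketene end, beside carbon monoxide. Counting to that end point, the reaction energy in electronic energy between the separate, relaxed molecules of the two sides at ωB97M-V/def2-TZVP//B3LYP-D3(BJ)/def2-SVP in the gas phase for the chloro member, 24.3 kcal/mol, is lower than that for the 2-fluorophenyl member, 28.4 kcal/mol.

Does the C9-C2 distance at the transition state go along with the barrier in this pair?

In this pair the lower barrier in electronic energy above the reactant at its lowest located minimum at ωB97M-V/def2-TZVP//B3LYP-D3(BJ)/def2-SVP in the gas phase goes with the shorter C9-C2 distance at the transition state.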